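Where between its two ends does the saddle point of this step lie, and how high does it stand? The step as drawn is `CCC[C@H:6]1[CH2:9][C:8](C(F)(F)F)=[N:1]1>>CCC/[CH:6]=[N:1]/[C:8](C(F)(F)F)=[CH2:9]`. As drawn, from left to right, this step is a four-electron ring opening of a 1-azetine.

Read the left side with care before asking anything of it. A four-membered ring holds N1, C6, C9 and C8. N1 and C8 share the double bond of the ring. C8 also bears the trifluoromethyl group, and C9 is a methylene between C8 and C6. C6 bears a hydrogen and a propyl chain, and it is the one stereocentre of the reactant. The right side is an open chain: C6 is doubly bonded to N1, N1 is singly bonded to C8, and C8 is doubly bonded to C9.

Reading across, C9-C6 breaks. N1-C6 rises to a double bond, C9-C8 rises to a double bond, and C8-N1 drops to a single bond. The trifluoromethyl group stays on C8 and the propyl chain on C6.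

That drawing gives the end points and says nothing of the path. How long has the breaking bond become at the saddle point? Have the other three bonds moved by then, or do they wait? Does charge gather on one end of the breaking bond? None of that can be read off the structures, so each question needs a number.

A word on terms comes next: by bond order is meant the Wiberg bond order in the IAO basis, by charge the IAO charge, at B3LYP-D3(BJ)/def2-SVP.

Is there a genuine saddle point to talk about at all? The optimised structure has a single imaginary frequency of 635i cm-1.

Now the breaking bond. Its length comes in two values, C9-C6 measuring 1.56 Å at the reactant end of the path and C9-C6 measuring 2.11 Å at the transition state. How far is that in bond order? The same saddle point carries C9-C6 with a bond order of 0.58, and C9-C6 has made 43% of its change in bond order.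

And the other three bonds? At that point the structure has C9-C8 with a bond order of 1.32, N1-C6 with a bond order of 1.30 and C8-N1 with a bond order of 1.57.

What about charge on the two carbons that part? The methylene end carries -0.29 e on C9 at the reactant end of the path, then -0.35 e on C9 at the transition state. The other end carries 0.03 e on C6 at the reactant end of the path, then 0.07 e on C6 at the transition state.

Where does all this place the structure on the path? This is a central transition state, and along the path the bonds change in one stage.

Only with the geometry settled is it fair to ask about energy. Barriers are counted from the minimum at the reactant end of the path; unless something else is named they are given in electronic energy, in the gas phase, at M06-2X/def2-TZVP//B3LYP-D3(BJ)/def2-SVP. How high, then, is the saddle point? The calculation gives a barrier of 33.5 kcal/mol in electronic energy above the minimum at the reactant end of the path at M06-2X/def2-TZVP//B3LYP-D3(BJ)/def2-SVP in the gas phase. And where does the step end, once C9-C6 is gone? It ends with a reaction energy of -8.5 kcal/mol in electronic energy between the minima at the two ends of the path at M06-2X/def2-TZVP//B3LYP-D3(BJ)/def2-SVP in the gas phase.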